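The bonds to be made and broken in this step carry their atom labels in the drawn reaction, `C=[CH:5]/[C:4]([OH:6])=[CH:2]/N>>[H]/[O+:6]=[C-:4]/[CH:2](N)[CH:5]=C`. A class here gathers steps in which the same bonds change; in this step a carbon-carbon bond forms, a carbon-carbon bond breaks, a carbon-oxygen single bond becomes a double bond and a carbon-carbon double bond becomes a single bond; its fellow members are steps that start from one molecule, from a public data set, recomputed here. The sorting looks at the changing bonds and at which of them share an atom, at nothing beyond in the molecule; the members hold up to 10 non-hydrogen atoms.

The reactant is an open-chain diene with no formal charge. Its four carbons run from C2 through C4 and C5 to a methylene end. C2 is doubly bonded to C4 and carries one hydrogen and an amino group. C4 carries the hydroxyl group, whose oxygen is O6, and is singly bonded to C5. C5 carries one hydrogen and is doubly bonded to the methylene end, and with that end it makes up a vinyl group on C4. In this step the vinyl group exchanges one carbon partner for another: C2-C5 forms and C4-C5 breaks. C4-O6 rises to a double bond, and C4-C2 drops to a single bond. At the saddle point, C2, C4 and C5 form a three-membered ring, and O6 lies outside it. The product is again an open chain, now with its carbons in the sequence C4, C2, C5 and the methylene end. C2 bears a hydrogen, the amino group, C4 and the vinyl group. C4 bears O6 and C2 alone, with a formal negative charge, and O6 bears its hydrogen and a formal positive charge.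

The two barriers are taken from the minimum at the reactant end of the path; one level serves throughout, B3LYP-D3(BJ)/def2-SVP, for geometries and harmonic frequencies too; free energies are for an ideal gas at 1 atm, 298.15 K; in this class one molecule passes through the saddle point. A Gibbs free energy of activation adds to the electronic barrier the changes in zero-point energy, thermal enthalpy and, times minus the temperature, entropy. A correction of -0.9 kcal/mol leads from this step's barrier of 66.5 kcal/mol in electronic energy to 65.6 kcal/mol in free energy. Over 65 counted steps of the class: a median correction of -1.3 kcal/mol, -2.2 kcal/mol to -0.6 kcal/mol for four in five; this step's correction lies inside that range. On a further step of the class take 1.3 kcal/mol off the electronic barrier and keep a margin of 0.9 kcal/mol: that held in at least four of five counted steps. What the median correction gives here, 65.2 kcal/mol, misses the computed 65.6 kcal/mol by 0.4 kcal/mol: inside the margin.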